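I start with what is drawn. `O=[C:1]=[CH:4]Cl` carries a chlorine on C4, and C4 is double-bonded to C1, which also bears a doubly bonded oxygen. `FC(F)(F)c1ccc([CH:2]=[O:9])cc1` has an aldehyde group, with C2 double-bonded to O9. C2 sits on an aryl ring, and the trifluoromethyl group stands on the opposite side of that ring. I write the whole step down: `O=[C:1]=[CH:4]Cl.FC(F)(F)c1ccc([CH:2]=[O:9])cc1>>O=[C:1]1[C@H:4](Cl)[C@H:2](c2ccc(C(F)(F)F)cc2)[O:9]1`.

The step drawn here, read from left to right, is a [2+2] cycloaddition of a ketene with a carbonyl compound to a beta-lactone.

I commit to the bookkeeping now. Two bonds form, C4-C2 and C1-O9. C4-C1 drops to a single bond, and C2-O9 drops to a single bond. The product ring has four atoms: C1, C4, C2 and O9.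

Next I set down what a forecaster would expect from these structures alone. The forecaster reasoned that the lone pair of O9 would engage C1 early and that C4-C2 would close later. It reasoned that the chlorine on C4 would make the ketene a better electrophile. The forecaster expected the trifluoromethyl group to make C2 more electrophilic, at some cost to the nucleophilicity of O9. It expected these aids to be offset in part, since two closed-shell partners would lose entropy and the ketene would have to bend. For the overall energy, the forecaster reasoned that two pi bonds would be traded for two sigma bonds. It expected the four-membered ring and the lost cumulene to take back part of that gain, but it was mistaken about the cumulene, a high-energy unit whose loss adds to the gain.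

Now I need the height of the climb. What follows is electronic energy at ωB97M-V/def2-TZVP on geometries from B3LYP-D3(BJ)/def2-SVP in the gas phase wherever nothing else is named, with each barrier counted from the separated molecules. The calculation gives a barrier of 18.8 kcal/mol in electronic energy above the separated molecules at ωB97M-V/def2-TZVP//B3LYP-D3(BJ)/def2-SVP in the gas phase. The blind forecast of 22.0 kcal/mol for the barrier in electronic energy above the separated molecules at ωB97M-V/def2-TZVP//B3LYP-D3(BJ)/def2-SVP in the gas phase was 3.2 kcal/mol too high.

I keep the geometries and change the method alone. With the saddle point and the minima on both sides kept as optimised at B3LYP-D3(BJ)/def2-SVP, the barrier in electronic energy above the separated molecules in the gas phase comes to 12.6 kcal/mol at B3LYP-D3(BJ)/def2-SVP, 18.8 kcal/mol at M06-2X/6-311+G(d,p), 18.2 kcal/mol at ωB97X-D/def2-SVP, 20.4 kcal/mol at ωB97X-D/def2-TZVP and 18.8 kcal/mol at ωB97M-V/def2-TZVP.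

I take the shifts one at a time. First, set against B3LYP-D3(BJ)/def2-SVP, M06-2X/6-311+G(d,p)//B3LYP-D3(BJ)/def2-SVP raises the barrier, counted from the separated molecules, by 6.1 kcal/mol, both in electronic energy in the gas phase. Next, set against B3LYP-D3(BJ)/def2-SVP, ωB97X-D/def2-SVP//B3LYP-D3(BJ)/def2-SVP raises the barrier, counted from the separated molecules, by 5.6 kcal/mol, both in electronic energy in the gas phase. Then, set against B3LYP-D3(BJ)/def2-SVP, ωB97X-D/def2-TZVP//B3LYP-D3(BJ)/def2-SVP raises the barrier, counted from the separated molecules, by 7.7 kcal/mol, both in electronic energy in the gas phase.

That leaves where the step leads. The path ends with a -30.0 kcal/mol reaction energy in electronic energy between the minima at the two ends of the path at ωB97M-V/def2-TZVP//B3LYP-D3(BJ)/def2-SVP in the gas phase. The same path shows a -26.5 kcal/mol reaction energy in electronic energy between the minima at the two ends of the path at B3LYP-D3(BJ)/def2-SVP in the gas phase. The step has a -34.7 kcal/mol reaction energy in electronic energy between the separate, relaxed molecules of the two sides at ωB97M-V/def2-TZVP//B3LYP-D3(BJ)/def2-SVP in the gas phase. The blind forecast of -21.0 kcal/mol for the reaction energy in electronic energy between the separate, relaxed molecules of the two sides at ωB97M-V/def2-TZVP//B3LYP-D3(BJ)/def2-SVP in the gas phase was 13.7 kcal/mol too high.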